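`C[C:8](=[CH2:1])[CH-:2][N+:9](c1ccc(Br)cc1)=[CH2:6]>>C[C:8]1=[CH:2][N:9](c2ccc(Br)cc2)[CH2:6][CH2:1]1`

`C[C:8](=[CH2:1])[CH-:2][N+:9](c1ccc(C#N)cc1)=[CH2:6]>>C[C:8]1=[CH:2][N:9](c2ccc(C#N)cc2)[CH2:6][CH2:1]1`

Taken from left to right as drawn, each of the two reactions is a 1,5-electrocyclisation of a C-vinyl azomethine ylide.

What stays the same in both reactions is the reacting chain of atoms C1, C8, C2, N9 and C6. On the left-hand side of each stands one open-chain molecule: C8 carries a methyl group and a double bond to the methylene end C1, and it is joined to C2, a carbon with a formal negative charge. C2 is bonded to N9, which has a formal positive charge, a double bond to the methylene end C6, and an aryl ring. On the right-hand side stands one neutral molecule with a five-membered ring. That ring consists of C8, C2, N9, C6 and C1. The new bond is C6-C1, which closes the ring. C8-C1 drops to a single bond, N9-C6 drops to a single bond, and C2-C8 rises to a double bond. Both formal charges are gone. The one group that is changed stands at the para position of the aryl ring: a bromine atom in the 4-bromophenyl member, a cyano group in the 4-cyanophenyl member. On each side that ring is bonded to N9, an atom whose bonds change, and the changed group sits further off, on the far side of the ring from N9.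

Right-hand side less left-hand side, taken between the reactant and the product, each at its lowest located minimum: that is either member's reaction energy; the level B3LYP-D3(BJ)/def2-SVP and the gas phase are common to the four reaction energies; which member has the lower, that is the more negative, reaction energy is said only for differences above 1.0 kcal/mol; the four numbers rest on the structures optimised at B3LYP-D3(BJ)/def2-SVP, on which the harmonic frequencies are computed at the same level; in the free energies the temperature is 298.15 K and each molecule is an ideal gas at 1 atm. In electronic energy the 4-bromophenyl member shows a reaction energy of -46.3 kcal/mol, the 4-cyanophenyl member one of -49.7 kcal/mol; the difference comes to 3.4 kcal/mol, and the lower value belongs to the 4-cyanophenyl member. In free energy the reaction energy of the 4-bromophenyl member is -44.4 kcal/mol and that of the 4-cyanophenyl member -46.9 kcal/mol; the two differ by 2.5 kcal/mol, with the 4-cyanophenyl member the lower. Run the 4-cyanophenyl member's reaction forwards and the 4-bromophenyl member's backwards, on paper: the energy of that exchange is the 4-cyanophenyl member's reaction energy less the 4-bromophenyl member's. The step from electronic energy to free energy changes the reaction energy of the 4-bromophenyl member by +1.9 kcal/mol and that of the 4-cyanophenyl member by +2.8 kcal/mol; that takes the difference from -3.4 kcal/mol to -2.5 kcal/mol: a change of 0.9 kcal/mol. Within the class (154 counted pairs from 112 reactions), by size, reaction energies shift by 2.7 kcal/mol in the median and differences change by 0.3 kcal/mol; eight in ten differences change by no more than 0.8 kcal/mol; 132 pairs can be ranked in electronic energy, and in free energy the ranking is unchanged in 125, reversed in none and lost, as too close, in 7; this pair is one of the pairs counted for the class. For a pair of the class that was not counted, the difference in free energy can be put equal to the one in electronic energy, a rule that is off by 0.8 kcal/mol or less eight times out of ten; the lower member stays the lower in 125 of 132 pairs that can be ranked; for a single reaction energy the median shift is 2.7 kcal/mol: at least twice a difference's 0.3 kcal/mol; whether the harmonic treatment is right in itself, these counts do not say. In this pair the difference changes by 0.9 kcal/mol, outside the rule's 0.8 kcal/mol; the 4-cyanophenyl member stays the lower member, in electronic energy and in free energy.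

How often such an estimate holds was counted on some computed cases of the class; for further cases it may hold less often.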